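Reading the drawing of `c1ccc(O[C:4](=[CH:6]/[CH:11]=[CH2:7])/[CH:1]=[CH:9]\[CH3:5])cc1>>c1ccc(O[C:4](/[CH:6]=[CH:11]\[CH3:7])=[CH:1]/[CH:9]=[CH2:5])cc1` from the outside in, the two reacting carbons sit at the ends of one open chain: C5 is a methyl carbon carrying H5, and C7 is a methylene end. The step drawn here, read from left to right, is a [1,7]-sigmatropic hydrogen shift. Between those ends stand five further carbons, so the chain runs C5, C9, C1, C4, C6, C11, C7, seven carbons in all. C5 is joined to C9 by a single bond, and the three double bonds of the chain are C9-C1, C4-C6 and C11-C7. C9 and C11, the neighbours of the reacting carbons, each bear one hydrogen and no other group, and the same goes for C1 and C6. The middle carbon, C4, carries the one substituent on the chain: a phenoxy group, joined through its oxygen, with a plain phenyl ring on that oxygen. C4 is the midpoint, so this group lies three bonds from C5 and three bonds from C7. In the step, H5 passes from one end of the chain to the other: H5-C5 breaks and H5-C7 forms. Along the chain, C5-C9, C1-C4 and C6-C11 each rise to a double bond, and C9-C1, C4-C6 and C11-C7 each drop to a single bond. What is new in the product is a methyl group at C7 and a methylene end at C5, with the phenoxy group still on C4. Its plain structure, `C=C/C=C(\C=C/C)Oc1ccccc1`, is the one written for the reactant, `C=C/C=C(\C=C/C)Oc1ccccc1`: the two ends of the chain have swapped roles and the compound is the same. Counted from the reactant at its lowest located minimum: electronic energies, gas phase, geometries from B3LYP-D3(BJ)/def2-SVP throughout. 22.9 kcal/mol at B3LYP/def2-SVP, 20.4 kcal/mol at B3LYP-D3(BJ)/def2-SVP: this step's barrier moves by -2.5 kcal/mol between the two. The class's own record, 151 steps computed alike: a median move of -2.3 kcal/mol, eight of ten from -5.0 kcal/mol to -0.9 kcal/mol: this step lies inside that span. A next step of this class computed alike: its barrier at B3LYP/def2-SVP plus the class's median, give or take 2.7 kcal/mol, is what to expect at B3LYP-D3(BJ)/def2-SVP: it held in eight of ten or more of these steps. For this step the sum is 20.6 kcal/mol and the barrier at B3LYP-D3(BJ)/def2-SVP 20.4 kcal/mol: 0.2 kcal/mol apart, within the allowance.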